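`C/[CH:8]=[CH:3]/[CH:5]=[CH:1]/C.COCC[CH:4]=[O:9]`

One group is all that separates these two reactions. On the carbon joined to the carbonyl carbon C4, one aldehyde carries a methoxymethyl group and the other carries a fluoro group. The methoxymethyl member is drawn as `C/[CH:8]=[CH:3]/[CH:5]=[CH:1]/C.COCC[CH:4]=[O:9]>>COCC[C@@H:4]1[C@@H:8](C)[CH:3]=[CH:5][C@@H:1](C)[O:9]1`, and the fluoro member as `C/[CH:8]=[CH:3]/[CH:5]=[CH:1]/C.FC[CH:4]=[O:9]>>C[C@H:8]1[CH:3]=[CH:5][C@@H:1](C)[O:9][C@@H:4]1CF`. The diene `C/C=C/C=C/C` is the same in both.

What has to happen to these atoms? The labels read alike in the two drawings. C8 of the diene meets C4 of the aldehyde, and C1 of the diene meets O9. C8-C4 forms, C1-O9 forms, and the new ring holds six atoms: C4, C8, C3, C5, C1 and O9. C4-O9 drops to a single bond, C8-C3 and C5-C1 drop to single bonds, and C3-C5 rises to a double bond. The changed group stands on the carbon next to C4, an atom that gains a bond.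

Does a change at that position reach the barrier, and how strongly? What follows is electronic energy at ωB97M-V/def2-TZVP on geometries from B3LYP-D3(BJ)/def2-SVP in the gas phase, with each barrier counted from the separated molecules, wherever nothing else is named. In the calculation, from the methoxymethyl member to the fluoro member the barrier in electronic energy above the separated molecules at ωB97M-V/def2-TZVP//B3LYP-D3(BJ)/def2-SVP in the gas phase goes down by 3.6 kcal/mol, from 26.9 kcal/mol to 23.3 kcal/mol.

What do the two saddle points look like? For each member the calculation has an exo transition state, with its reacting atoms in a ring of six. The bond orders are of Wiberg's kind, in the IAO basis and the charges are IAO charges, at B3LYP-D3(BJ)/def2-SVP. The group stands next to C4, and the new bond there is C8-C4. Has that bond come as far in one member as in the other? And C1-O9, at the other end of the diene? How do the charges on the four atoms that join compare? The two members are about the same in the mean share of their change in bond order that the two forming bonds have made, the charge on C8, the charge on C1, the charge on C4, the charge on O9 and the synchronicity, all at the transition state.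

Where along the path does each saddle point stand? The transition state is central in both members.

Where does the step end for each aldehyde? The reaction energy in electronic energy between the separate, relaxed molecules of the two sides at ωB97M-V/def2-TZVP//B3LYP-D3(BJ)/def2-SVP in the gas phase for the fluoro member, -28.1 kcal/mol, is lower than that for the methoxymethyl member, -27.0 kcal/mol.

What do the barriers look like on the energies of the geometry optimisation itself? There, the barrier in electronic energy above the separated molecules at B3LYP-D3(BJ)/def2-SVP in the gas phase for the methoxymethyl member, 21.9 kcal/mol, is higher than that for the fluoro member, 16.6 kcal/mol.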